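Bonds to make, read off `[CH2:3]=[S+:7][O-:5].C/[CH:2]=[CH:9]\c1cc(F)cc(F)c1>>C[C@@H:2]1[O:5][S:7][CH2:3][C@@H:9]1c1cc(F)cc(F)c1`: C3-C9 and O5-C2, and none is drawn as breaking. As drawn, from left to right, this step is a 1,3-dipolar cycloaddition of a sulfine (a thiocarbonyl oxide) to an alkene. The sulfine is a chain of three heavy atoms: methylene carbon C3, doubly bonded to S7, which bears the formal positive charge, and then O5, singly bonded to S7 and bearing the formal negative charge. The alkene is drawn cis: C2 bears a methyl group, and C9 bears a phenyl ring with two fluorines, both meta to C9. The methylene end of the sulfine bonds to the aryl-bearing carbon, and the oxygen end bonds to the methyl-bearing carbon. C3-S7 drops to a single bond. C9-C2 drops to a single bond. The product is a neutral five-membered ring with sulfur and oxygen adjacent, and C2 and C9 are drawn as stereocentres. At the saddle point the reacting atoms form a ring of five atoms, exo, with methyl as the reference group. The level is B3LYP-D3(BJ)/def2-SVP throughout, and the kind of energy is electronic; as its zero a barrier has the separated molecules; nothing was optimised in a solvent model: the gas-phase geometries are kept, and the energy in such a model is computed on them as they are. In the gas phase this step's barrier is 8.9 kcal/mol; in a conductor-like polarizable continuum model of toluene it is 10.1 kcal/mol: the change of medium shifts the barrier by +1.2 kcal/mol. Across the 492 steps counted in this class, a median shift of +1.3 kcal/mol is found, and a span of +0.7 kcal/mol to +1.9 kcal/mol for eight of ten; this step, itself counted, lies within that span. Should a further step of the class come up, the barrier in the conductor-like model of toluene is estimated as the one in the gas phase plus 1.3 kcal/mol, plus or minus 0.6 kcal/mol (so far does the span reach from its median); that margin is on the change of medium alone. Taking this step as the case, 8.9 kcal/mol plus 1.3 kcal/mol is 10.2 kcal/mol; computed in the conductor-like model of toluene, the barrier is 10.1 kcal/mol, so that 0.1 kcal/mol lies between the two, inside the margin; with nothing added the gap would be 1.2 kcal/mol. A basis as small as def2-SVP describes oxidised sulfur poorly. With the geometries unchanged, a better level, ωB97M-V/def2-TZVP, gives this step a gas-phase barrier of 19.9 kcal/mol.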